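I start with the step as drawn: `Fc1c(F)c(F)c([C:5](=[CH2:2])/[CH:9]=[CH:3]\[CH:1]=[CH:4]/[CH3:10])c(F)c1F>>Fc1c(F)c(F)c(/[C:5]([CH3:2])=[CH:9]/[CH:3]=[CH:1]\[CH:4]=[CH2:10])c(F)c1F`

C5 carries the pentafluorophenyl ring and is double-bonded to the methylene end C2. From C5 an open chain runs through C9, C3, C1 and C4 to C10. C10 is a methyl carbon on C4, next to the C4-C1 double bond, and H10 is one of its hydrogens. In the product, C2 is the methyl carbon and C10 is a methylene end. The ring stays on C5. I commit to that: H10-C10 breaks and H10-C2 forms.

As drawn, from left to right, this step is a [1,7]-sigmatropic hydrogen shift.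

Now the chain, bond by bond. C5-C2 drops to a single bond. C9-C5 rises to a double bond. C3-C9 drops to a single bond. C1-C3 rises to a double bond. C4-C1 drops to a single bond. C10-C4 rises to a double bond.

The saddle point and the minima on both sides were optimised at B3LYP-D3(BJ)/def2-SVP. I keep those structures. Every other level here is a single point on them. How high is the barrier for this shift of H10? How far does that number differ from level to level? And what separates the two sides in energy?

The level is B3LYP-D3(BJ)/def2-SVP in the gas phase and the energies are given in electronic energy, unless something else is named; a barrier is counted from the reactant at its lowest located minimum.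

I take the levels one at a time, starting with the two that differ from the geometry's own level in basis set alone. Going from B3LYP-D3(BJ)/def2-SVP to B3LYP-D3(BJ)/6-31G(d)//B3LYP-D3(BJ)/def2-SVP, in electronic energy in the gas phase, moves the barrier, counted from the reactant at its lowest located minimum, by 1.0 kcal/mol, which counts as about the same. Next, going from B3LYP-D3(BJ)/def2-SVP to B3LYP-D3(BJ)/def2-TZVP//B3LYP-D3(BJ)/def2-SVP, in electronic energy in the gas phase, raises the barrier, counted from the reactant at its lowest located minimum, by 2.3 kcal/mol.

Three levels remain, and I go through them one by one. Going from B3LYP-D3(BJ)/def2-SVP to M06-2X/6-311+G(d,p)//B3LYP-D3(BJ)/def2-SVP, in electronic energy in the gas phase, raises the barrier, counted from the reactant at its lowest located minimum, by 4.0 kcal/mol. Then, going from B3LYP-D3(BJ)/def2-SVP to PBE0-D3(BJ)/def2-TZVP//B3LYP-D3(BJ)/def2-SVP, in electronic energy in the gas phase, moves the barrier, counted from the reactant at its lowest located minimum, by 0.2 kcal/mol, which counts as about the same. One more: going from B3LYP-D3(BJ)/def2-SVP to ωB97X-D/def2-TZVP//B3LYP-D3(BJ)/def2-SVP, in electronic energy in the gas phase, raises the barrier, counted from the reactant at its lowest located minimum, by 4.5 kcal/mol.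

Those were the shifts. Now I want the heights themselves, in the same order, with the geometry's own level at the head. Keeping the structures of the saddle point and of the minima on both sides as B3LYP-D3(BJ)/def2-SVP gave them, the barrier in electronic energy above the reactant at its lowest located minimum in the gas phase is 19.1 kcal/mol at B3LYP-D3(BJ)/def2-SVP, 20.1 kcal/mol at B3LYP-D3(BJ)/6-31G(d), 21.5 kcal/mol at B3LYP-D3(BJ)/def2-TZVP, 23.1 kcal/mol at M06-2X/6-311+G(d,p), 19.3 kcal/mol at PBE0-D3(BJ)/def2-TZVP and 23.6 kcal/mol at ωB97X-D/def2-TZVP.

That leaves the two ends of the step, and I keep the same order of levels. The optimised minima carry a reaction energy of -3.2 kcal/mol in electronic energy between the separate, relaxed molecules of the two sides at B3LYP-D3(BJ)/def2-SVP in the gas phase. A single point on them gives a reaction energy of -3.4 kcal/mol in electronic energy between the separate, relaxed molecules of the two sides at B3LYP-D3(BJ)/6-31G(d)//B3LYP-D3(BJ)/def2-SVP in the gas phase. Another gives a reaction energy of -3.1 kcal/mol in electronic energy between the separate, relaxed molecules of the two sides at B3LYP-D3(BJ)/def2-TZVP//B3LYP-D3(BJ)/def2-SVP in the gas phase. Next comes a reaction energy of -3.0 kcal/mol in electronic energy between the separate, relaxed molecules of the two sides at M06-2X/6-311+G(d,p)//B3LYP-D3(BJ)/def2-SVP in the gas phase. Then I write down a reaction energy of -3.2 kcal/mol in electronic energy between the separate, relaxed molecules of the two sides at PBE0-D3(BJ)/def2-TZVP//B3LYP-D3(BJ)/def2-SVP in the gas phase. The remaining single point gives a reaction energy of -2.4 kcal/mol in electronic energy between the separate, relaxed molecules of the two sides at ωB97X-D/def2-TZVP//B3LYP-D3(BJ)/def2-SVP in the gas phase.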